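Note to self, structures first: `C[O:9][C:7][CH2:2]c1cccc(C#N)c1>>C[O:9]/[CH:7]=[CH:2]\c1cccc(C#N)c1`. C7 is the carbene carbon: it carries the methoxy group through O9, and its only other neighbour is C2. C2 carries H2, another hydrogen and a benzene ring, and the ring has a cyano group meta to the point of attachment. The step drawn here, read from left to right, is a 1,2-shift of hydrogen in a singlet carbene.

Bookkeeping from the drawing: H2-C7 forms, H2-C2 breaks, and C2-C7 rises to a double bond. The methoxy group and the ring stay on their carbons. Things to settle: how stretched are the two bonds to H2 at the transition state? What happens to O9-C7, which is drawn single on both sides? Which way does charge shift as H2 crosses over?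

Geometry comes next. The path starts from H2-C2 at 1.10 Å at the reactant end of the path and ends with H2-C7 at 1.10 Å at the product end of the path. The structure between them has a single imaginary frequency of 1452i cm-1 and H2-C7 at 1.33 Å and H2-C2 at 1.33 Å at the transition state.

How far has each bond changed by then? The bond orders are of Wiberg's kind, in the IAO basis and the charges are IAO charges, at B3LYP-D3(BJ)/def2-SVP. H2-C7 stands at 46% of its change in bond order at the transition state, and H2-C2 stands at 50% of its change in bond order. The step has a synchronicity of 0.95 at the transition state. The two heavy-atom bonds at the carbene carbon need their own look, and they come out as C2-C7 with a bond order of 1.43 at the transition state and O9-C7 with a bond order of 1.24.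

Now the charge question, atom by atom. The three reacting atoms start as H2 with a charge of 0.11 e at the reactant end of the path, C2 with a charge of -0.29 e and C7 with a charge of 0.00 e. Their counterparts are H2 with a charge of 0.23 e at the transition state, C2 with a charge of -0.22 e and C7 with a charge of -0.09 e.

Where does this structure lie between the two ends of the path? The saddle point is central, and along the path the bonds change in one stage.

Last come the energies: how high is the climb, and where does the step end? Unless something else is named, barriers are counted from the reactant at its lowest located minimum and given in electronic energy, in the gas phase, at M06-2X/def2-TZVP//B3LYP-D3(BJ)/def2-SVP. The calculation gives a barrier of 24.8 kcal/mol in electronic energy above the reactant at its lowest located minimum at M06-2X/def2-TZVP//B3LYP-D3(BJ)/def2-SVP in the gas phase. The step closes with a reaction energy that comes to -52.6 kcal/mol in electronic energy between the reactant and the product, each at its lowest located minimum at M06-2X/def2-TZVP//B3LYP-D3(BJ)/def2-SVP in the gas phase.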